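`C/[C:5]([CH-:1][N+:4]#[C:6]C1OCCO1)=[N:2]\C1CC1`

In both reactions the same five atoms form a chain, and the same ring closes. Each reactant carries a methyl group on C5 and a cyclopropyl group on N2. N2 is double-bonded to C5, C5 is joined to C1, C1 to N4, and N4 is triply bonded to C6, with a formal negative charge on C1 and a formal positive charge on N4. Drawn for the 1,3-dioxolan-2-yl member, the step is `C/[C:5]([CH-:1][N+:4]#[C:6]C1OCCO1)=[N:2]\C1CC1>>C[c:5]1[cH:1][n:4][c:6](C2OCCO2)[n:2]1C1CC1`. One new bond is drawn, C6-N2, and it joins the two ends of the chain, so a ring closes. The product `C[c:5]1[cH:1][n:4][c:6](C2OCCO2)[n:2]1C1CC1` holds a five-membered ring. Along the way C5-N2 drops to a single bond, N4-C6 drops from a triple to a double bond and C1-C5 rises to a double bond.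

What differs is the group on C6. One member carries a 1,3-dioxolan-2-yl group there, the other an acetoxymethyl group, as in `CC(=O)OC[C:6]#[N+:4][CH-:1]/[C:5](C)=[N:2]/C1CC1`. The change sits directly on a reacting atom: C6 gains a bond in this step. What does the swap do to the barrier? What does the new bond look like at each transition state? And where does each reaction end?

The barrier is the opening question. Unless something else is named, an energy here is an electronic energy at ωB97M-V/def2-TZVP on geometries from B3LYP-D3(BJ)/def2-SVP in the gas phase and a barrier is counted from the reactant at its lowest located minimum. On this footing, from the 1,3-dioxolan-2-yl member to the acetoxymethyl member the barrier in electronic energy above the reactant at its lowest located minimum at ωB97M-V/def2-TZVP//B3LYP-D3(BJ)/def2-SVP in the gas phase goes down by 1.7 kcal/mol, from 4.7 kcal/mol to 3.0 kcal/mol.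

Now the transition states. The group stands on C6, and the bond to ask about is C6-N2, the one bond drawn as forming. How long is it at the saddle point of each member? C6-N2 at the transition state of the 1,3-dioxolan-2-yl member, 2.57 Å, and that bond at the transition state of the acetoxymethyl member, 2.57 Å, are about the same.

How far along the path does each saddle point stand? For talk of progress along a path, by bond order is meant the Wiberg bond order in the IAO basis, at B3LYP-D3(BJ)/def2-SVP. In the calculation, the transition state is early in both members.

Where does each step end? Both reactions finish in the closed ring, with the varied group still on C6. The reaction energy in electronic energy between the reactant and the product, each at its lowest located minimum at ωB97M-V/def2-TZVP//B3LYP-D3(BJ)/def2-SVP in the gas phase for the 1,3-dioxolan-2-yl member, -65.3 kcal/mol, is lower than that for the acetoxymethyl member, -62.3 kcal/mol.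

And the two barriers on the method used for the geometries? The barrier in electronic energy above the reactant at its lowest located minimum at B3LYP-D3(BJ)/def2-SVP in the gas phase for the 1,3-dioxolan-2-yl member, 4.4 kcal/mol, is higher than that for the acetoxymethyl member, 2.9 kcal/mol.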